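Which bonds change when the open-chain ester below closes up, in what sequence do they change, where does the transition state lie, and how high is the barrier?

In `CCOC(=O)/[CH:3]=[CH:1]/[CH:2]=[CH:6]/COC[CH:4]=[CH2:8]` the ester group sits on C3, and C3 is double-bonded to C1. C1 is joined by a single bond to C2, and C2 is double-bonded to C6. C6 carries a chain of a methylene group, the ether oxygen and a second methylene group. That chain ends at C4, which is double-bonded to the methylene end C8. The reaction as drawn is `CCOC(=O)/[CH:3]=[CH:1]/[CH:2]=[CH:6]/COC[CH:4]=[CH2:8]>>CCOC(=O)[C@@H:3]1[CH2:8][C@@H:4]2COC[C@@H:6]2[CH:2]=[CH:1]1`. The two new bonds are C6-C4 and C3-C8. C2-C1 rises to a double bond, while C6-C2, C1-C3 and C4-C8 each drop to a single bond. The product `CCOC(=O)[C@H]1C=C[C@H]2COC[C@H]2C1` has a six-membered ring of carbon atoms fused to a five-membered ring that holds the ether oxygen.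

As drawn, from left to right, this step is an intramolecular Diels-Alder reaction.

The forecaster reasoned that the path should run in one stage, since nothing in the substrate would stabilise a zwitterion or a diradical. It expected C6-C4 to change before C3-C8, since the tether should hold C6 and C4 close and the ester should concentrate acceptor character at C6. The forecaster thought that C3-C8 would lag as the link between the ester-bearing carbon and the unconstrained methylene end. The forecaster argued that the barrier should reflect only modest activation by the ester and a plain alkene as partner. The forecaster concluded that the transition state should be central, roughly midway between reactant and product.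

In what follows, energies are given in electronic energy at B3LYP-D3(BJ)/def2-SVP in the gas phase, unless something else is named, and a barrier is counted from the minimum at the reactant end of the path. Throughout, by bond order is meant the Wiberg bond order in the IAO basis.

The bonds to watch are C6-C4 and C3-C8: 3% into the stretch of the path in which the bonds change, the electronic energy at B3LYP-D3(BJ)/def2-SVP in the gas phase stands at 7.4 kcal/mol above the minimum at the reactant end of the path; C6-C4 is 2.66 Å long (bond order 0.06), C3-C8 is 2.68 Å long (0.06).

Where does the transition state lie? The transition state lies at 46% of the stretch of the path in which the bonds change. The blind forecast that the transition state would be central does not hold: judged by how far the bond changes have come, the transition state is early.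

The climb comes out as a 16.4 kcal/mol barrier in electronic energy above the minimum at the reactant end of the path at B3LYP-D3(BJ)/def2-SVP in the gas phase. Beside it stands a 21.2 kcal/mol barrier in electronic energy above the minimum at the reactant end of the path at ωB97M-V/def2-TZVP//B3LYP-D3(BJ)/def2-SVP in the gas phase. Turning to the height, the blind forecast of 24.0 kcal/mol for the barrier in electronic energy above the minimum at the reactant end of the path at B3LYP-D3(BJ)/def2-SVP in the gas phase lies 7.6 kcal/mol over the calculated value.

Do C6-C4 and C3-C8 change one after the other, or as a pair? The blind forecast that C6-C4 would change before C3-C8 along the path does not hold: along the path C3-C8 and C6-C4 change together. In the calculation, C6-C4 is half changed at 55% of the stretch of the path in which the bonds change, and C3-C8 is half changed at 54% of that stretch. On the shape of the path, the blind forecast that the path would run in one stage holds: the path runs in one stage.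

Then C6-C4 and C3-C8 once more: 74% into the stretch of the path in which the bonds change, the electronic energy at B3LYP-D3(BJ)/def2-SVP in the gas phase stands at 1.7 kcal/mol above the minimum at the reactant end of the path; C6-C4 is 1.92 Å long (bond order 0.76), C3-C8 is 1.94 Å long (0.76).

The point at 74% of that stretch is not the path's end: its energy stands 37.8 kcal/mol above the minimum at the product end of the path. The calculation gives a reaction energy in electronic energy between the minima at the two ends of the path at B3LYP-D3(BJ)/def2-SVP in the gas phase that comes to -36.1 kcal/mol.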